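`[BH3-:9][NH3+:1].C/[CH:8]=[N:5]/C>>[BH2:9][NH2:1].C[CH2:8][NH:5]C`

`[BH3-:9][NH3+:1].C/[N:5]=[CH:8]/c1cc(F)cc(F)c1>>[BH2:9][NH2:1].C[NH:5][CH2:8]c1cc(F)cc(F)c1`

As drawn, from left to right, either reaction is a transfer of two hydrogens from an amine borane to an imine.

Both reactions start from the same amine borane, `[BH3-:9][NH3+:1]`, in which boron B9 is bonded to nitrogen N1, with a formal negative charge on B9 and a formal positive charge on N1. Both also use an imine with a carbon-nitrogen double bond between C8 and N5, a methyl group on N5 and a hydrogen on C8. The bond changes are the same in the two reactions: the bonds H1-N1 and B9-H9 break, the bonds H1-N5 and H9-C8 form, and C8-N5 drops to a single bond. One group differs, the substituent on C8, which is itself an atom that receives a new bond. In the methyl member this group is a methyl group. In the 3,5-difluorophenyl member it is a phenyl ring bonded to C8 through one ring carbon, with a fluorine atom on each of two ring carbons that lie two ring bonds from that point of attachment. Each member gives the same boron-nitrogen product, `[BH2:9][NH2:1]`, drawn uncharged, beside a secondary amine in which N5 bears the former H1 and C8 bears the former H9: `CCNC` in the methyl member and `CNCc1cc(F)cc(F)c1` in the 3,5-difluorophenyl member.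

Which barrier is the lower is said only for gaps over 1.0 kcal/mol; the level and the medium stay the same throughout: B3LYP-D3(BJ)/def2-SVP, in the gas phase; one set of geometries, from B3LYP-D3(BJ)/def2-SVP, serves both kinds of energy, and the harmonic frequencies come from there too; either member's barrier starts from the separated molecules; a free energy here means 298.15 K and an ideal gas at 1 atm for every molecule; two freely moving molecules have become one body at the saddle point, which trades translation and rotation for vibration, and the free energy counts this trade where the electronic energy does not.

The barriers in electronic energy are 5.2 kcal/mol for the methyl member and 6.9 kcal/mol for the 3,5-difluorophenyl member; between the two lies a gap of 1.7 kcal/mol, the methyl member being the lower.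

In free energy the barrier is 14.9 kcal/mol for the methyl member and 16.1 kcal/mol for the 3,5-difluorophenyl member, a gap of 1.2 kcal/mol with the methyl member as the lower.

The barriers move by +9.7 kcal/mol for the methyl member and by +9.2 kcal/mol for the 3,5-difluorophenyl member between electronic energy and free energy; the 3,5-difluorophenyl member's barrier less the methyl member's makes a gap of +1.7 kcal/mol before the change and of +1.2 kcal/mol after, a move of 0.5 kcal/mol.

Among 78 counted pairs that 80 reactions of the class form, a gap moves by 0.6 kcal/mol in the median where a barrier moves by 10.5 kcal/mol (sizes alone), and by 1.1 kcal/mol or less in eight pairs of ten; the order that is called in electronic energy, in 46 pairs, stands in free energy in 34, is turned round in none and is too close to call in 12; this pair is one of those counted.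

If a further pair of this class is in question, the estimate of the gap in free energy is the gap in electronic energy, to within 1.1 kcal/mol in eight cases of ten; against a gap's 0.6 kcal/mol, a barrier's own median move is 10.5 kcal/mol: twice as much or more; how true the harmonic treatment is lies outside these numbers.

This pair's own move of the gap, 0.5 kcal/mol, lies within the 1.1 kcal/mol that covers eight cases of ten; the methyl member has the lower barrier in electronic energy and in free energy alike: the order holds.

How often such an estimate holds was counted on some computed cases of the class; for further cases it may hold less often.

Outside that comparison, on the same geometries, the more reliable ωB97M-V/def2-TZVP gives electronic barriers of 12.7 kcal/mol for the methyl member and 14.0 kcal/mol for the 3,5-difluorophenyl member.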